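In the drawn reaction, `c1c(-c2nnc3n2c(c[n:9]c3)C(=O)Nc2ccc(cc2)O)ccc(c1)O.[Br:3][CH2:6]C=C>>C(c1n2c(-c3ccc(cc3)O)nnc2c[n+:9](c1)[CH2:6]C=C)(=O)Nc1ccc(O)cc1.[Br-:3]`, N9 stands between two ring carbons that each carry one hydrogen, and it bears no substituent. The amide group, with a hydroxyphenyl group on its nitrogen, sits on the ring carbon next but one to N9. In the substrate a six-membered ring is fused to a five-membered ring of three nitrogens and two carbons, and that five-membered ring carries a second hydroxyphenyl group. In the allyl bromide, C6 carries two hydrogens and lies between Br3 and a vinyl group. N9-C6 forms and C6-Br3 breaks. In the product N9 bears the allyl group and a positive formal charge, and Br3 is a bromide anion. The step is a substitution of halide by the ring nitrogen of a pyridine-type heteroarene.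

Four questions are open. How long are the two bonds at the transition state? What angle do N9, C6 and Br3 make there? Which partner gives up charge? What is the barrier?

In the reactant the calculation finds C6-Br3 of length 1.95 Å at the reactant end of the path. The saddle point shows N9-C6 measuring 1.89 Å and C6-Br3 at 2.57 Å in the transition structure, and the product has N9-C6 at 1.49 Å in the path's last minimum. The three atoms at the reacting carbon are arranged with an angle N9-C6-Br3 of 169° at the transition state.

For the electronic picture of this structure, charges and Wiberg bond orders were computed with GFN2-xTB. What bond orders do the two changing bonds have at the transition state? The optimised structure carries a bond order of 0.44 for N9-C6 at the saddle point and a bond order of 0.38 for C6-Br3. Which of the two partners supplies electrons? The substrate has given up charge at the transition state, and the allyl bromide has taken up charge at the saddle point.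

That leaves the height of the step. OrbMol v2 (a neural network potential) yielded both energies and geometries. For this height, barriers count from the separated molecules, as gas-phase electronic energy, save where noted. The calculation finds a barrier of 29.6 kcal/mol. The path began from a single starting conformer. The potential approximates ωB97M-V with def2-TZVPD.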